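Look first at what the forecaster had in front of it: the structures, the two bonds marked to break, the level and the medium. It could see no energy, no length and no charge from the calculation. You start from the same place, so here is the reaction as drawn: `COC(=O)[C:3]1=[C:10](Oc2ccccc2)[O:6][C:2](=[O:8])[C:9]1=[O:1]>>COC(=O)[C:3]([C:10](Oc1ccccc1)=[O:6])=[C:9]=[O:1].[C-:2]#[O+:8]`. As drawn, from left to right, this step is a loss of carbon monoxide from a furan-2,3-dione to an alpha-oxoketene.

Read the drawing with me. The ring has five atoms: C3, C10, O6, C2 and C9. C2 carries O8 as its carbonyl oxygen, and C9 carries O1. The methyl ester group sits on C3, and the phenoxy group sits on C10. Which bonds must go? O6-C2 and C2-C9 both break, and C2 leaves with O8 as carbon monoxide. In the open product, C9 is the central carbon of the ketene, bonded to O1 and to C3. O6 becomes the carbonyl oxygen of the phenyl ester at C10. You can also read four changes of bond type off the drawing: O6-C10 rises to a double bond, C9-C3 rises to a double bond, C3-C10 drops to a single bond, and C2-O8 rises to a triple bond.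

So what did the forecaster make of this? The forecaster reasoned that a bond between two adjacent carbonyl carbons would be weak. It expected the developing ketene at C9 to help pull C2-C9 apart. O6-C2 was thought to keep some ester-like double-bond character and to let go later. The forecaster therefore expected a strongly stretched C2-C9 and a moderately stretched O6-C2 at the transition state. For the energy, it expected the ester and phenoxy groups to stabilize the emerging ketene. The forecaster argued that carbon monoxide would leave as a very stable small molecule. The forecaster pictured one bond far along and the other lagging, with the ring only partly opened. It concluded that the transition state would be central.

Now to the calculation, beginning with the two ring bonds to C2. The optimised reactant has O6-C2 at 1.42 Å at the reactant end of the path and C2-C9 at 1.56 Å. What about the saddle point? You find O6-C2 at 2.08 Å at the transition state. The forecast of 1.75 Å for O6-C2 came out 0.33 Å too short. Next comes C2-C9 at 2.02 Å. The forecast of 2.05 Å for C2-C9 came out 0.03 Å too long, which counts as a hit.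

Lengths give you only part of the story, so turn now to the bonding. Bond orders are Wiberg bond orders in the IAO basis and charges are IAO charges, at B3LYP-D3(BJ)/def2-SVP. The bond order of O6-C2 at the transition state, 0.23, is smaller than that of C2-C9, 0.40. Along the ring backbone you see a bond order of 1.56 for O6-C10 at the transition state, a bond order of 1.38 for C9-C3 and a bond order of 1.11 for C3-C10. For the departing carbon monoxide unit the calculation has a bond order of 2.40 for C2-O8, and for the ketene carbonyl it has a bond order of 1.96 for C9-O1.

What do the atoms at the breaking bonds carry? Take them one at a time. The ring oxygen shows a charge of -0.32 e on O6 at the reactant end of the path, then a charge of -0.44 e on O6 at the transition state. The departing carbon shows a charge of 0.47 e on C2 at the reactant end of the path, then a charge of 0.30 e on C2 at the transition state. The future ketene carbon shows a charge of 0.29 e on C9 at the reactant end of the path, then a charge of 0.42 e on C9 at the transition state.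

How far has each breaking bond come? O6-C2 has made 76% of its change in bond order, and C2-C9 has made 54% of its change in bond order. O6-C2 is further along than C2-C9 at the transition state. The forecaster's guess that O6-C2 would let go later does not hold. The two breaking bonds have made 65% of their change in bond order on average at the transition state. Along the path the bonds change in one stage. Where on the path does that put the saddle point? The blind forecast that the transition state would be central does not hold: the saddle point is late.

That leaves the energy, and you need its convention: unless something else is named, an energy here is an electronic energy at ωB97M-V/def2-TZVP on geometries from B3LYP-D3(BJ)/def2-SVP in the gas phase, and a barrier is counted from the minimum at the reactant end of the path. The balance of the whole step is a reaction energy in electronic energy between the minima at the two ends of the path at ωB97M-V/def2-TZVP//B3LYP-D3(BJ)/def2-SVP in the gas phase that comes to 0.9 kcal/mol. And how high is the climb? The calculation gives a barrier of 19.7 kcal/mol in electronic energy above the minimum at the reactant end of the path at ωB97M-V/def2-TZVP//B3LYP-D3(BJ)/def2-SVP in the gas phase. The blind forecast of 31.0 kcal/mol for the barrier in electronic energy above the minimum at the reactant end of the path at ωB97M-V/def2-TZVP//B3LYP-D3(BJ)/def2-SVP in the gas phase came out 11.3 kcal/mol too high.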